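Question: how high is the barrier for the one-step insertion of `[CH2:6]=[C:2]=[O:7]` into the nitrogen-carbon bond of `C=[C:5](C#N)[NH:3]C` to give `C=C(C#N)CC(=O)NC`, and what does its transition state look like?

On seeing the structures, the forecaster pictured a closed exchange among C6, C2, N3 and C5, with the oxygen O7 outside that array. The forecaster reasoned that a small cyclic arrangement of this sort should be costly. It reasoned further that the nitrogen lone pair, the double bond and the cyano group of the amine partner should be conjugated, and that giving up this conjugation would cost energy ahead of any return from the new amide. Against this, the forecaster thought that the nitrogen should be a good nucleophile toward the middle carbon of the other partner, so that this contact would carry part of the load. The forecaster also argued that the cyano group should leave C5 poor enough in electrons to accept the terminal carbon, a mistaken premise, since a cyano group activates the far carbon of an alkene toward nucleophiles rather than the carbon that bears it. Weighing a large expected driving force against the cost of the ring, the forecaster concluded that the barrier should still be considerable for a single step.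

For the geometry, the forecaster assumed that the attack of nitrogen would run ahead, so that the carbon-carbon contact should still be long at the saddle point. The forecaster expected the old nitrogen-carbon bond to be stretched only in part, since it thought that the new bond to nitrogen would compensate the cleavage as it went. From this mixture of bonds the forecaster inferred that the transition state should lie midway between the two ends of the path.

Now the answer from the calculation. As drawn, C6-C5 forms, N3-C2 forms and N3-C5 breaks, while C6-C2 drops to a single bond. To fix the names, partner A is `C=[C:5](C#N)[NH:3]C`, which bears N3 and C5, and partner B is `[CH2:6]=[C:2]=[O:7]`, which bears C2, C6 and O7. As to the course of the path, the path runs in one stage.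

The geometry comes next, beginning with the new carbon-carbon contact. The optimised saddle point has a C6-C5 distance of 1.96 Å at the transition state, against a C6-C5 distance of 1.51 Å at the product end of the path. On this length: the blind forecast of 2.15 Å for C6-C5 at the transition state came out 0.19 Å too long. The bond that is given up starts from an N3-C5 distance of 1.38 Å at the reactant end of the path, and the saddle point shows an N3-C5 distance of 1.68 Å at the transition state. The forecast of 1.85 Å for N3-C5 came out 0.17 Å too long. For the two bonds at nitrogen side by side, N3-C2 at the transition state, 1.55 Å, is shorter than N3-C5, 1.68 Å.

How far have the bonds come? A convention is needed here: the charges are IAO charges and the bond orders are of Wiberg's kind, in the IAO basis, at B3LYP-D3(BJ)/def2-SVP. Bond by bond, C6-C5 stands at 52% of its change in bond order at the transition state, N3-C2 stands at 64% of its change in bond order and N3-C5 stands at 41% of its change in bond order. Over the set, on average the three forming and breaking bonds stand at 52% of their change in bond order. Regarding the place of the saddle point on the path, the blind forecast that the transition state would be central holds: the transition state is central.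

What remains is the height of the barrier, and the convention for it is this: barriers are counted from the separated molecules; unless something else is named they are given in electronic energy, in the gas phase, at ωB97M-V/def2-TZVP//B3LYP-D3(BJ)/def2-SVP. Splitting the climb into its parts at the level of the geometry, the 44.3 kcal/mol of electronic energy to distort partner A, the 37.7 kcal/mol of electronic energy to distort partner B and the electronic interaction energy of -33.0 kcal/mol between them add up to the barrier of 49.0 kcal/mol in electronic energy above the separated molecules at B3LYP-D3(BJ)/def2-SVP in the gas phase. The calculation arrives at a barrier in electronic energy above the separated molecules at ωB97M-V/def2-TZVP//B3LYP-D3(BJ)/def2-SVP in the gas phase that comes to 52.8 kcal/mol. For the height, the blind forecast of 34.0 kcal/mol for the barrier in electronic energy above the separated molecules at ωB97M-V/def2-TZVP//B3LYP-D3(BJ)/def2-SVP in the gas phase came out 18.8 kcal/mol too low.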